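Which of the four paths by which `ClC1=CCC=C1` can add to `CC(=S)c1ncco1` has the lowest barrier?

With labels on the reacting atoms, the partners are the diene `Cl[C:3]1=[CH:6]C[CH:5]=[CH:4]1` and `C[C:1](c1ncco1)=[S:8]`. In the diene the chlorine stands on C3, C3 is double-bonded to C6 and C4 to C5, and the two ends, C5 and C6, are linked through a ring methylene group. In the other partner C1 carries a methyl group and an oxazole ring and is double-bonded to S8.

Two bonds form on every path, and the fork lies in the pairing of the ends. The reaction `Cl[C:3]1=[CH:6]C[CH:5]=[CH:4]1.C[C:1](c1ncco1)=[S:8]>>C[C@@:1]1(c2ncco2)[C@H:6]2C[C@H:5]([CH:4]=[C:3]2Cl)[S:8]1` joins C6 to C1 and C5 to S8. This pairing belongs to the endo sulfur opposite inner substituent path and the exo sulfur opposite inner substituent path: S8 ends on C5, one carbon removed from the chlorine-bearing C3. The reaction `Cl[C:3]1=[CH:6]C[CH:5]=[CH:4]1.C[C:1](c1ncco1)=[S:8]>>C[C@@:1]1(c2ncco2)[C@@H:5]2C[C@@H:6]([C:3](Cl)=[CH:4]2)[S:8]1` joins C5 to C1 and C6 to S8. This pairing belongs to the exo sulfur near inner substituent path and the endo sulfur near inner substituent path: S8 ends on C6, bonded directly to C3. The two paths of each pairing differ in the handedness at C1 as drawn.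

On each path the reacting atoms form a ring of six atoms at the transition state. C3-C4 rises to a double bond, C6-C3 drops to a single bond, C4-C5 drops to a single bond and C1-S8 drops to a single bond. Each product is a bicycle in which the methylene carbon bridges C5 and C6, as `C[C@]1(c2ncco2)S[C@H]2C=C(Cl)[C@@H]1C2` shows for one path.

Two questions stand open. How far have the new bonds come at each transition state, and how high is each barrier? Bond orders are Wiberg bond orders in the IAO basis, at B3LYP-D3(BJ)/def2-SVP.

The optimised structure on the pairing of C6 with C1 has 2.28 Å for C6-C1 and 2.42 Å for C5-S8 at the transition state of the endo sulfur opposite inner substituent path, and on average the two forming bonds stand at 38% of their change in bond order. Unless something else is named, barriers are counted from the separated molecules and given in electronic energy, in the gas phase, at ωB97M-V/def2-TZVP//B3LYP-D3(BJ)/def2-SVP. This saddle point has a barrier on the endo sulfur opposite inner substituent path of 6.2 kcal/mol in electronic energy above the separated molecules at ωB97M-V/def2-TZVP//B3LYP-D3(BJ)/def2-SVP in the gas phase.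

With S8 on C6, the exo saddle point shows 2.40 Å for C5-C1 and 2.32 Å for C6-S8 at the transition state of the exo sulfur near inner substituent path, and on average the two forming bonds stand at 37% of their change in bond order. That structure comes to a barrier on the exo sulfur near inner substituent path of 7.3 kcal/mol in electronic energy above the separated molecules at ωB97M-V/def2-TZVP//B3LYP-D3(BJ)/def2-SVP in the gas phase.

Back with the new carbon-carbon bond at C6, the exo path shows 2.32 Å for C6-C1 and 2.38 Å for C5-S8 at the transition state of the exo sulfur opposite inner substituent path, and on average the two forming bonds stand at 39% of their change in bond order. It has a barrier on the exo sulfur opposite inner substituent path of 6.9 kcal/mol in electronic energy above the separated molecules at ωB97M-V/def2-TZVP//B3LYP-D3(BJ)/def2-SVP in the gas phase.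

The endo path with the new carbon-carbon bond at C5 shows 2.37 Å for C5-C1 and 2.33 Å for C6-S8 at the transition state of the endo sulfur near inner substituent path, and on average the two forming bonds stand at 39% of their change in bond order. Here the calculation arrives at a barrier on the endo sulfur near inner substituent path of 6.3 kcal/mol in electronic energy above the separated molecules at ωB97M-V/def2-TZVP//B3LYP-D3(BJ)/def2-SVP in the gas phase.

Now the verdict, beginning with the two endo paths: the barrier in electronic energy above the separated molecules at ωB97M-V/def2-TZVP//B3LYP-D3(BJ)/def2-SVP in the gas phase of the endo sulfur near inner substituent path and that of the endo sulfur opposite inner substituent path lie 0.1 kcal/mol apart, which counts as about the same. On the question posed, the endo sulfur opposite inner substituent path and the endo sulfur near inner substituent path lie too close to name a winner. Across the four paths the barriers span a range of 1.1 kcal/mol between the lowest and the highest value of the barrier in electronic energy above the separated molecules at ωB97M-V/def2-TZVP//B3LYP-D3(BJ)/def2-SVP in the gas phase in the series. Within the pairing of C6 with C1, the barrier in electronic energy above the separated molecules at ωB97M-V/def2-TZVP//B3LYP-D3(BJ)/def2-SVP in the gas phase of the exo sulfur opposite inner substituent path and that of the endo sulfur opposite inner substituent path lie 0.7 kcal/mol apart, which counts as about the same. Within the pairing of C5 with C1, the barrier in electronic energy above the separated molecules at ωB97M-V/def2-TZVP//B3LYP-D3(BJ)/def2-SVP in the gas phase on the endo sulfur near inner substituent path, 6.3 kcal/mol, and that on the exo sulfur near inner substituent path, 7.3 kcal/mol, are about the same. Across the pairings, going from the endo sulfur opposite inner substituent path to the exo sulfur near inner substituent path raises the barrier in electronic energy above the separated molecules at ωB97M-V/def2-TZVP//B3LYP-D3(BJ)/def2-SVP in the gas phase by 1.1 kcal/mol, from 6.2 kcal/mol to 7.3 kcal/mol.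

What sets the transition states apart? How evenly do the two new bonds grow on each path? In rising order of the synchronicity at the transition state: the exo sulfur near inner substituent path, 0.78, and the endo sulfur near inner substituent path, 0.81, about the same; the exo sulfur opposite inner substituent path, 0.88; the endo sulfur opposite inner substituent path, 0.94. Taking one path from each pairing, C5-S8 and C6-C1 are about equally far along at the transition state of the endo sulfur opposite inner substituent path, whereas C6-S8 is further along than C5-C1 at the transition state of the exo sulfur near inner substituent path. As for the position along the path, the transition state is early in all four paths.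

And the products of the four paths? In rising order of the reaction energy in electronic energy between the separate, relaxed molecules of the two sides at ωB97M-V/def2-TZVP//B3LYP-D3(BJ)/def2-SVP in the gas phase: the exo sulfur opposite inner substituent path, -30.2 kcal/mol, and the exo sulfur near inner substituent path, -30.0 kcal/mol, about the same; the endo sulfur near inner substituent path, -28.9 kcal/mol, and the endo sulfur opposite inner substituent path, -28.4 kcal/mol, about the same.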